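What does this step do to its two molecules, atom by atom, and what sits at the atoms that react?

Start with the drawing, where the groups on the reacting atoms stand in plain view: `Fc1ccccc1[C:1]#[N+:7][S-:8].C[C:5]#[C:3]CO>>C[c:5]1[c:1](-c2ccccc2F)[n:7][s:8][c:3]1CO`. As drawn, from left to right, this step is a 1,3-dipolar cycloaddition of a nitrile sulfide to an alkyne.

The left side holds two molecules. One of them, `Fc1ccccc1[C:1]#[N+:7][S-:8]`, is the nitrile sulfide: a chain of three atoms, C1, N7 and S8, with a triple bond C1-N7, a formal plus charge on N7 and a formal minus charge on S8. C1, at one end of that chain, carries a phenyl ring, and this ring has a fluorine on the carbon adjacent to the one bonded to C1. S8 is the bare atom at the other end. The partner, `C[C:5]#[C:3]CO`, is the alkyne, with its triple bond C5-C3: C5 bears a methyl group and C3 bears a hydroxymethyl group.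

The right side holds one molecule, `C[c:5]1[c:1](-c2ccccc2F)[n:7][s:8][c:3]1CO`, and its formal charges are gone. Two bonds are new. C1-C5 forms between the carbon bearing the fluorophenyl ring and the carbon bearing the methyl group, and S8-C3 forms between the sulfur and the carbon bearing the hydroxymethyl group. A ring of five atoms closes, running C1, C5, C3, S8, N7. No link between two atoms is cut. C1-N7 and C5-C3 are triple bonds on the left and bonds of the ring on the right.

The class is one in which two molecules become one; energies, geometries and harmonic frequencies alike come from B3LYP-D3(BJ)/def2-SVP, gas phase; both reaction energies are taken between the separate, relaxed molecules of the two sides, the reactant side's energy being taken off the product side's. The electronic reaction energy of this step, -77.9 kcal/mol, becomes -73.8 kcal/mol with zero-point energy: the correction amounts to +4.1 kcal/mol. Every vibration keeps some energy even at absolute zero, its zero-point energy; one molecule made from two has more vibrations than the two had together. For the 22,029 computed steps of whatever class in which two molecules become one, the largest with 28 non-hydrogen atoms, the corrections centre on a median of +4.5 kcal/mol, with four in five between +3.4 kcal/mol and +5.6 kcal/mol; a step of an unknown class can go by this: add 4.5 kcal/mol to its electronic reaction energy, give or take 1.1 kcal/mol. That count is mostly of cycloadditions, though, and a whole class of any kind can lie outside its margin. Counting this class alone, 396 steps give a median correction of +4.1 kcal/mol, four in five between +3.6 kcal/mol and +4.8 kcal/mol; this step's own correction lies inside that range. On a further step of the class the estimate of the reaction energy with zero-point energy is its electronic reaction energy plus 4.1 kcal/mol, give or take 0.7 kcal/mol (how far that range reaches from its median); the two margins come from how far the corrections scatter; the error of the level itself is in neither. The coarser rule, worked on this step, gives -73.4 kcal/mol where the calculation has -73.8 kcal/mol: 0.4 kcal/mol apart, inside the coarser rule's margin of 1.1 kcal/mol. With the class's median, -77.9 kcal/mol plus 4.1 kcal/mol, the estimate for this step, -73.8 kcal/mol, meets the computed value to the tenth; the nearer estimate is the class's.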